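`[CH2:3]=[CH2:4].Fc1ccc([C:5](=[O:10])[O:2][OH:6])cc1>>[CH2:3]1[CH2:4][O:6]1.Fc1ccc([C:5]([OH:10])=[O:2])cc1`

`COC(=O)O[CH:4]=[CH2:3].Fc1ccc([C:5](=[O:10])[O:2][OH:6])cc1>>COC(=O)O[C@@H:4]1[CH2:3][O:6]1.Fc1ccc([C:5]([OH:10])=[O:2])cc1`

Each of the two reactions drawn here, read from left to right, is an epoxidation of an alkene by a peracid (the Prilezhaev reaction).

The hydrogen member and the methoxycarbonyloxy member share their oxidant, para-fluoroperbenzoic acid, and every bond that changes in it. This molecule is a benzene ring with fluorine para to the peroxyacid group. C5 is the carbonyl carbon, doubly bonded to O10 and singly bonded to O2; O2 is bonded to O6, and O6 to H6. In each member the bonds C3-O6 and C4-O6 form, and O6 bridges the two alkene carbons. The bonds O6-O2 and O6-H6 break, and H6-O10 forms. C3-C4 drops to a single bond, C5-O10 drops to a single bond, and O2-C5 rises to a double bond.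

The alkene is what differs. In the hydrogen member it is ethene, with C3 and C4 both methylene carbons. In the methoxycarbonyloxy member it is methyl vinyl carbonate: C3 remains a methylene end, and the methoxycarbonyloxy group replaces one hydrogen on C4, bound through its ether oxygen. The changed group therefore stands directly on a reacting atom, and no bond within it forms or breaks as drawn.

An epoxide is a three-membered ring of two carbons and one oxygen. The hydrogen member yields oxirane; the methoxycarbonyloxy member yields the oxirane with the group on C4. Each also yields para-fluorobenzoic acid, with the former H6 on O10.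

The kind of energy and the medium stay the same throughout: electronic energy, in the gas phase; both levels use one set of geometries, optimised at B3LYP-D3(BJ)/def2-SVP; no lower barrier is named where the two lie within 1.0 kcal/mol; either member's barrier starts from the separated molecules.

For the hydrogen member the barrier at B3LYP-D3(BJ)/def2-SVP is 14.9 kcal/mol, for the methoxycarbonyloxy member it is 12.6 kcal/mol, a gap of 2.3 kcal/mol with the methoxycarbonyloxy member as the lower.

The hydrogen member comes to a barrier of 15.5 kcal/mol at B3LYP-D3(BJ)/def2-TZVP, the methoxycarbonyloxy member to one of 15.5 kcal/mol: the two are the same to the tenth, too close to call.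

From B3LYP-D3(BJ)/def2-SVP to B3LYP-D3(BJ)/def2-TZVP the hydrogen member's barrier moves by +0.6 kcal/mol and the methoxycarbonyloxy member's by +2.9 kcal/mol: the gap (the methoxycarbonyloxy member's barrier less the hydrogen member's) goes from -2.3 kcal/mol to 0.0 kcal/mol and so moves by 2.3 kcal/mol.

For the 551 pairs counted in this class, which 404 reactions make up, the sizes of the moves have these medians: 1.8 kcal/mol for a barrier, 0.5 kcal/mol for a gap; for eight of ten gaps the move is 1.0 kcal/mol or less; 390 of the pairs have a gap that is called at B3LYP-D3(BJ)/def2-SVP: at B3LYP-D3(BJ)/def2-TZVP the order is kept in 355 of these, turned round in none and too close to call in 35; this pair is one of those counted.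

Should a further pair of this class come up, the gap at B3LYP-D3(BJ)/def2-SVP carries over to B3LYP-D3(BJ)/def2-TZVP as it is, within 1.0 kcal/mol in eight cases of ten; the barriers themselves move at least twice as far: 1.8 kcal/mol in the median against 0.5 kcal/mol; how true either level is lies outside these numbers.

For this pair the gap's move is 2.3 kcal/mol: beyond the 1.0 kcal/mol that covers eight cases of ten; and the order that is called at B3LYP-D3(BJ)/def2-SVP cannot be called at B3LYP-D3(BJ)/def2-TZVP.

How often such an estimate holds was counted on some computed cases of the class; for further cases it may hold less often.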